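The bonds to be made and broken here can be read from the labels of `CC(=O)[N-:9][N+:8](C)=[CH2:2].COC[C:4]#[CH:7]>>COC[C:4]1=[CH:7][N:9](C(C)=O)[N:8](C)[CH2:2]1`. The step drawn here, read from left to right, is a 1,3-dipolar cycloaddition of an azomethine imine to an alkyne. Two bonds have to be made. C2-C4 forms, a new bond from the methylene carbon of one molecule to the substituted alkyne carbon of the other. N9-C7 forms, a new bond from the negatively charged nitrogen to the alkyne carbon that bears hydrogen. C2-N8 drops to a single bond, and C4-C7 drops to a double bond. All remaining bonds of both molecules stand as drawn on both sides.

One of the two molecules, `[CH2:2]=[N+:8](C)[N-:9]C(C)=O`, has no net charge but carries two formal charges, on neighbouring nitrogens. N9 holds the negative charge and an acetyl group, attached through its carbonyl carbon. N8 holds the positive charge and a methyl group, and it is doubly bonded to C2, a methylene end with two hydrogens. The chain of C2, N8 and N9 supplies three atoms to the new ring.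

The other molecule, `[CH:7]#[C:4]COC`, is a terminal alkyne and supplies two atoms. C7 bears a single hydrogen. C4 bears a methoxymethyl group, in which a methylene is linked through oxygen to a methyl group.

The product, `COCC1=CN(C(C)=O)N(C)C1`, is new in one respect above all: it contains a five-membered ring of three carbons and two adjacent nitrogens, and its two formal charges are gone. In that ring, the acetyl group stands on one nitrogen, the methyl group on the other, and the methoxymethyl group on a carbon of the ring double bond.

B3LYP-D3(BJ)/def2-SVP for energies, geometries and harmonic frequencies alike, ideal gases at 298.15 K and 1 atm each; in this class two molecules meet at the saddle point, and barriers count from the separated molecules. Added here are the changes in zero-point energy and thermal enthalpy and the entropy term, which is minus the temperature times the change in entropy. The barrier goes from 5.5 kcal/mol in electronic energy to 19.2 kcal/mol in free energy: by +13.7 kcal/mol. The entropy term alone comes to +13.1 kcal/mol: at the saddle point two molecules move as one unit, and free motion has turned into vibration. Over 54 counted reactions of the class: a median of +13.2 kcal/mol, +11.7 kcal/mol to +15.0 kcal/mol for four in five; here it lies inside that range. A margin of 1.8 kcal/mol around the electronic barrier plus 13.2 kcal/mol took in at least four in five of these reactions: keep it for a further reaction. This reaction's own sum, 18.7 kcal/mol, misses the computed 19.2 kcal/mol by 0.5 kcal/mol: inside the margin.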